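In `C=[C:5]1[C:3](=O)[O:2][C:6]1=O>>C=[C:5]=[C:3]=O.O=[C:6]=[O:2]` the bonds that have to be broken are C6-C5 and C3-O2, and the bonds that have to become double are C3-C5 and C6-O2. The steps classed with this one are steps that start from one molecule, taken from two public data sets and computed anew; they share one pattern of bonds with it: a carbon-carbon bond breaks, a carbon-oxygen bond breaks, a carbon-carbon single bond becomes a double bond and a carbon-oxygen single bond becomes a double bond. Membership goes by the changing bonds and by which of them share an atom, not by what else the molecule bears; the largest member has 9 non-hydrogen atoms. The reactant `C=[C:5]1[C:3](=O)[O:2][C:6]1=O` is a cyclic anhydride with a ring of four atoms: C5, C3, O2 and C6, closing back from C6 to C5. O2 is the ring oxygen and links the two acyl carbons C3 and C6, each of which bears a carbonyl oxygen outside the ring. C5 lies between these two carbons and carries an exocyclic methylene group through a carbon-carbon double bond. None of the atoms C3, C5, C6 and O2 bears a hydrogen; the two hydrogens of the molecule stand on the methylene carbon. C6-C5 and C3-O2 are opposite edges of the ring and share no atom. Breaking both opens the ring into two fragments, one holding C5 and C3, the other holding C6 and O2. One product, `C=[C:5]=[C:3]=O`, is a chain of three carbons and an oxygen joined by three double bonds, with C5 and C3 as its two inner atoms. The other, `O=[C:6]=[O:2]`, is carbon dioxide, with C6 doubly bonded to O2 and to its own carbonyl oxygen. Geometries from B3LYP-D3(BJ)/def2-SVP; on them electronic energies in the gas phase, barriers from the minimum at the reactant end of the path. At B3LYP/def2-SVP this step's barrier is 32.2 kcal/mol, at B3LYP-D3(BJ)/def2-SVP 31.6 kcal/mol: a move by -0.6 kcal/mol. The class's own record, 99 steps computed alike: a median move of -0.5 kcal/mol, eight of ten from -0.8 kcal/mol to -0.2 kcal/mol: this step lies inside that span. For a next step of this class computed alike, add the class's median to its barrier at B3LYP/def2-SVP and allow 0.3 kcal/mol either way for the barrier at B3LYP-D3(BJ)/def2-SVP: the sum lay that near in eight of ten or more of the steps counted. Left as it stands, this step's 32.2 kcal/mol at B3LYP/def2-SVP lies 0.6 kcal/mol from its barrier at B3LYP-D3(BJ)/def2-SVP; the sum with the median, 31.7 kcal/mol, is 0.1 kcal/mol off, within the allowance. This step is one of the 99 steps counted.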